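Notes to self, halogen swap on a ketene. Two ketenes, `O=[C:5]=[CH:6]F` and `O=[C:5]=[CH:6]Br`, each meet the same aldehyde, `[O:8]=[CH:2]CC(F)F`. In each ketene C5 is the central carbon, still carrying its oxygen, and C6 is the end carbon, carrying one hydrogen and the halogen. In the aldehyde C2 is the carbonyl carbon, O8 is its oxygen, and the difluoroethyl chain sits on C2. C6-C2 forms and C5-O8 forms, so a ring closes. C6-C5 drops to a single bond and C2-O8 drops to a single bond. The drawn products, `O=[C:5]1[O:8][C@H:2](CC(F)F)[C@@H:6]1F` and `O=[C:5]1[O:8][C@@H:2](CC(F)F)[C@H:6]1Br`, each have a four-membered ring with one oxygen in it. The one change is the halogen: fluorine in the fluoro member, bromine in the bromo member. It stands directly on C6, an atom that gains a bond.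

The forecaster pictured the aldehyde oxygen attacking C5 first, with negative charge then building on C6. The forecaster argued that fluorine would help through its strong inductive pull but that its lone pairs would donate back and leave C5 less electrophilic. It reasoned that bromine should accommodate charge on C6 better and should leave C5 more electrophilic through weaker donation. It concluded that the bromo member should have the lower barrier, and that fluorine's inductive pull should partly offset the gap.

Barriers are counted from the separated molecules; unless something else is named they are given in electronic energy, in the gas phase, at ωB97M-V/def2-TZVP//B3LYP-D3(BJ)/def2-SVP. As for the order of the two members, the blind forecast that the bromo member would have the lower barrier does not hold: the barrier in electronic energy above the separated molecules at ωB97M-V/def2-TZVP//B3LYP-D3(BJ)/def2-SVP in the gas phase for the fluoro member, 11.9 kcal/mol, is lower than that for the bromo member, 18.5 kcal/mol. The blind forecast of 1.5 kcal/mol for the gap by which the bromo member would lie below the other, both barriers taken in electronic energy above the separated molecules at ωB97M-V/def2-TZVP//B3LYP-D3(BJ)/def2-SVP in the gas phase, came out 8.1 kcal/mol too large. In the calculation, the barrier in electronic energy above the separated molecules at ωB97M-V/def2-TZVP//B3LYP-D3(BJ)/def2-SVP in the gas phase of the bromo member lies 6.6 kcal/mol above that of the fluoro member.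

Now each transition state. The bond orders are of Wiberg's kind, in the IAO basis and the charges are IAO charges, at B3LYP-D3(BJ)/def2-SVP. The transition state is early in both members. The halogen stands on C6, and C6-C2 is the new bond at that atom. That bond, its partner C5-O8 and the two aldehyde atoms come under one statement: the two members are about the same in the share of its change in bond order that C6-C2 has made, the share of its change in bond order that C5-O8 has made, the charge on C2 and the charge on O8, all at the transition state.

Next the two ketene carbons. For the computed charges at the halogen's own carbon, the charge on C6 at the transition state of the bromo member, -0.40 e, is more negative than that at the transition state of the fluoro member, -0.04 e. One atom along, the charge on C5 at the transition state of the bromo member, 0.46 e, is more positive than that at the transition state of the fluoro member, 0.42 e.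

Then the product side of the step, with the ring closed: the reaction energy in electronic energy between the separate, relaxed molecules of the two sides at ωB97M-V/def2-TZVP//B3LYP-D3(BJ)/def2-SVP in the gas phase for the bromo member, -37.5 kcal/mol, is higher than that for the fluoro member, -45.7 kcal/mol.

One check for later, the barriers from the geometry's own level: the barrier in electronic energy above the separated molecules at B3LYP-D3(BJ)/def2-SVP in the gas phase for the bromo member, 14.2 kcal/mol, is higher than that for the fluoro member, 8.1 kcal/mol.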